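Which bonds have to be made and broken in `CCOC(=O)[C:8]1=[C:9](C(=O)OC)[C:2](=[O:3])[C:1](=[O:4])[N:6]1C>>CCOC(=O)/[C:8]([C:9](C(=O)OC)=[C:2]=[O:3])=[N:6]\C.[C-:1]#[O+:4]`? Two bonds break, N6-C1 and C1-C2, and between them they free C1 from the ring. No bond forms between atoms that were apart in the reactant: every other change lies in the order of a bond already present. One molecule gives two.

As drawn, from left to right, this step is a loss of carbon monoxide from a pyrrole-2,3-dione to an imidoylketene.

What is the reactant? It holds a ring of five atoms, running N6, C1, C2, C9, C8 and back to N6. N6 carries a methyl group and is bonded to C1 and to C8. C1 is the amide carbonyl carbon, with O4, and C2 beside it is a ketone carbon, with O3, so the two carbonyl groups stand side by side. C8 and C9 share the carbon-carbon double bond of the ring.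

What sits on the reacting atoms beyond the ring? C8 bears an ethyl ester group and C9 a methyl ester group. Neither ester group has a bond on the list of changes, and the methyl group stays on N6.

What leaves? C1 goes with O4 alone, and C1-O4 rises to the triple bond of carbon monoxide.

What is new in the open chain that remains? N6-C8 rises to a double bond, C9-C8 drops to a single bond, and C2-C9 rises to a double bond. C2 now has two double bonds, to C9 and to O3, which make the ketene unit; its bond to O3 is drawn double on both sides.

The geometries come from B3LYP-D3(BJ)/def2-SVP; the barriers, electronic energies in the gas phase, count from the reactant at its lowest located minimum.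

From M06-2X/def2-TZVP to ωB97M-V/def2-TZVP this step's barrier goes from 39.6 kcal/mol to 39.9 kcal/mol: by +0.3 kcal/mol.

The 176 steps of its class computed alike show +0.1 kcal/mol in the median for that change, eight of ten between -0.3 kcal/mol and +0.5 kcal/mol: this step lies inside that span.

Between M06-2X/def2-TZVP and ωB97M-V/def2-TZVP the class's median move is small, +0.1 kcal/mol: on a next step of this class computed alike it is the allowance that counts: 0.4 kcal/mol around the barrier at M06-2X/def2-TZVP with the median added, as in eight of ten or more of these steps.

On this step itself 39.6 kcal/mol with the median added gives 39.7 kcal/mol, 0.2 kcal/mol from the 39.9 kcal/mol at ωB97M-V/def2-TZVP: within that allowance; taken as it is, the barrier at M06-2X/def2-TZVP misses that at ωB97M-V/def2-TZVP by 0.3 kcal/mol; this step is one of the 176 steps counted.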